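What can be said about the barrier of a ring closure before anything is computed for the molecule itself? One way is to read the drawings, name the bonds that change, and then ask what other reactions with the same bond changes have given. Before that, the molecule must be read.

What is the starting material? It is `C/[CH:1]=[C:2](\O)C[N:9]=[C:6]=O`, an open chain. C1 carries a methyl group and is double-bonded to C2. C2 bears a hydroxyl group and a methylene group, and that methylene group leads on to N9. N9 is double-bonded to C6, and C6 ends the chain with a double bond to oxygen.

What does the product look like? It is `C[C@H:1]1[C:6](=O)[N:9]2C[C@@:2]21O`, a bicycle. C1 is now joined to C6, and C2 is now joined to N9. So C1-C6 forms and C2-N9 forms, two new bonds in the same step. In the drawing, C2-C1 drops to a single bond and N9-C6 drops to a single bond as well. C1, C6, N9 and C2 make a four-membered ring in the product, and C2, N9 and the methylene carbon make a three-membered ring beside it. The oxygen on C6 stays double-bonded, and the hydroxyl group stays on C2.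

How high is the climb for this molecule, and where does the path end? For what follows, the level is ωB97M-V/def2-TZVP//B3LYP-D3(BJ)/def2-SVP in the gas phase and the energies are given in electronic energy, unless something else is named; a barrier is counted from the minimum at the reactant end of the path. The path over the saddle point shows a barrier of 40.0 kcal/mol in electronic energy above the minimum at the reactant end of the path at ωB97M-V/def2-TZVP//B3LYP-D3(BJ)/def2-SVP in the gas phase. The bicycle at the other end gives a reaction energy of 28.2 kcal/mol in electronic energy between the minima at the two ends of the path at ωB97M-V/def2-TZVP//B3LYP-D3(BJ)/def2-SVP in the gas phase.

Which reactions count as relatives of this one? The class is defined by the bonds that form and change their bond order (C1-C6 and C2-N9 form, and C2-C1 and N9-C6 change their bond order), by one reactant molecule and by the RGD1 data set, computed anew at B3LYP-D3(BJ)/def2-SVP; nothing else is shared by rule. The numbers of the class are counted over the 37 reactions of this class from the RGD1 data set that we have computed anew, each with a path of our own that joins its two ends.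

What do these relatives give as an anchor? Their barriers have a median barrier of the class of 75.4 kcal/mol in electronic energy above the minimum at the reactant end of the path.

What does that say for the present case when it is left out of the count? Here the class card's estimate of 75.4 kcal/mol for the barrier in electronic energy above the minimum at the reactant end of the path at ωB97M-V/def2-TZVP//B3LYP-D3(BJ)/def2-SVP in the gas phase, made without this reaction, came out 35.4 kcal/mol too high.

How good is such an estimate across the counted reactions? The test yields a mean absolute error of 14.7 kcal/mol for the card's own estimate of the barrier in electronic energy (the median of the other members), each member left out in turn, and for 11% of the members the left-out estimate lies within two kcal/mol of the calculated barrier.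

Where do the two new bonds stand at the saddle points of the relatives? For one bond the count gives a median C1-C6 length of 1.68 Å at the transition states of the class and a 90th-percentile C1-C6 length of 1.90 Å. For the other it gives a median C2-N9 length of 2.06 Å and a 10th-percentile C2-N9 length of 1.83 Å.

And in this reaction's own saddle point, where the reacting atoms form a ring of four atoms? The optimised structure has C1-C6 at 1.64 Å and C2-N9 at 2.16 Å at the transition state. Against these lengths, the class card's estimate of 1.68 Å for C1-C6 at the transition state, made without this reaction, came out 0.04 Å too long, and the class card's estimate of 2.06 Å for C2-N9 at the transition state, made without this reaction, came out 0.10 Å too short.

Which of the two new bonds has come further, and where on the path does the saddle point lie? As a convention, by bond order is meant the Wiberg bond order in the IAO basis, at B3LYP-D3(BJ)/def2-SVP. By that measure, at the transition state, C1-C6 is further along than C2-N9, and this is a central transition state.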